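The forecaster looked first at the six-membered ring on the left of the arrow: `O=c1o[cH:8][cH:7][cH:3][c:4]1Cl.c1csc([C:9]#[CH:6])c1>>O=C1O[C@@H:8]2[CH:7]=[CH:3][C@@:4]1(Cl)[C:9](c1cccs1)=[CH:6]2`. The step drawn here, read from left to right, is a Diels-Alder reaction of a 2-pyrone with an alkyne. Partner A is `O=c1o[cH:8][cH:7][cH:3][c:4]1Cl`, which bears C3, C4, C7 and C8, and partner B is `[CH:6]#[C:9]c1cccs1`, which bears C6 and C9.

Read as a synthetic chemist reads any drawing, two bonds must form: C4-C9 and C8-C6. C4 is the ring carbon that carries the chlorine and stands next to the carbonyl carbon. C8 is the ring carbon bonded to the ring oxygen. C9 carries the thiophene ring, and C6 is the terminal alkyne carbon. In the product the ring oxygen and the carbonyl carbon remain as a bridge between C8 and C4. C9-C6 drops to a double bond, C3-C7 rises to a double bond, and C4-C3 and C7-C8 each drop to a single bond.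

The forecaster reasoned that the ring would make a poor diene, since it would have to give up delocalization to reach the transition state. The forecaster thought the alkyne would be a sluggish partner too. The forecaster concluded that both drawbacks would raise the barrier. The forecaster argued that the pairing would still be electronically matched. Chlorine and the ester group should make the ring electron-poor, and the thienyl group should make the alkyne electron-rich. The forecaster reasoned that C8 would be the most electron-poor end of the diene. The thienyl group was expected to push density away from C9 and toward C6, which would make C6 the most nucleophilic alkyne carbon. The forecaster concluded that C8-C6 would therefore be the shorter of the two new bonds. The forecaster expected C4-C9 to stay long, since it would join two substituted carbons with weaker orbital overlap. The forecaster pictured a transition state neither early nor late but central.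

Now to the computed structure. The calculation locates a saddle point with a single imaginary frequency of 495i cm-1, and the path has a single stage. At that saddle point the structure has C4-C9 measuring 2.83 Å at the transition state. The forecast of 2.45 Å for C4-C9 was 0.38 Å too short. At the other end of the alkyne the optimised geometry shows C8-C6 measuring 1.94 Å. The forecast of 2.15 Å for C8-C6 was 0.21 Å too long. For comparison, the finished molecule has C4-C9 measuring 1.55 Å at the product end of the path and C8-C6 measuring 1.51 Å.

Distances are one thing, and bonding is another. For the bonding, by bond order is meant the Wiberg bond order in the IAO basis, by charge the IAO charge, at B3LYP-D3(BJ)/def2-SVP. The two new bonds stand at C4-C9 with a bond order of 0.12 at the transition state and C8-C6 with a bond order of 0.49. Inside the ring we find C3-C7 with a bond order of 1.43, C4-C3 with a bond order of 1.43 and C7-C8 with a bond order of 1.28. The alkyne carbons hold C9-C6 with a bond order of 2.33. In percentages, C4-C9 has covered 13% of the way to its product bond order, and C8-C6 has covered 49% of the way to its product bond order. On average the two forming bonds stand at 31% of their change in bond order. The blind forecast that the transition state would be central does not hold: the saddle point is early.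

That leaves the energy. What follows is electronic energy at ωB97M-V/def2-TZVP on geometries from B3LYP-D3(BJ)/def2-SVP in the gas phase wherever nothing else is named, with each barrier counted from the complex of the two partners. For the step from end to end, the calculation has a reaction energy of -29.6 kcal/mol in electronic energy between the minima at the two ends of the path at ωB97M-V/def2-TZVP//B3LYP-D3(BJ)/def2-SVP in the gas phase. Getting the ring ready for the saddle point takes 19.1 kcal/mol of electronic energy to distort partner A into its transition-state shape at B3LYP-D3(BJ)/def2-SVP in the gas phase. Getting the alkyne ready takes 9.9 kcal/mol of electronic energy to distort partner B into its transition-state shape at B3LYP-D3(BJ)/def2-SVP in the gas phase. Against those two costs stands an electronic interaction energy of -16.8 kcal/mol between the two distorted partners at the transition state at B3LYP-D3(BJ)/def2-SVP in the gas phase. For the climb itself, keeping the structures of the saddle point and of the minima on both sides as B3LYP-D3(BJ)/def2-SVP gave them, the barrier in electronic energy above the complex of the two partners in the gas phase is 21.0 kcal/mol at B3LYP-D3(BJ)/def2-SVP, 26.6 kcal/mol at M06-2X/def2-TZVP, 19.6 kcal/mol at PBE0-D3(BJ)/def2-TZVP, 27.6 kcal/mol at ωB97X-D/def2-TZVP and 27.2 kcal/mol at ωB97M-V/def2-TZVP. The blind forecast of 27.0 kcal/mol for the barrier in electronic energy above the complex of the two partners at ωB97M-V/def2-TZVP//B3LYP-D3(BJ)/def2-SVP in the gas phase was 0.2 kcal/mol too low, which counts as a hit.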